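The bonds that have to be made and broken carry their atom labels in the reaction as drawn: `O[CH3:3].[H]/N=[CH:1]\[O:6]N>>[H]/N=[CH:1]\[CH2:3]O.N[OH:6]`. The bonds that change in this step: a carbon-carbon bond forms, a hydrogen-oxygen bond forms, a carbon-hydrogen bond breaks and a carbon-oxygen bond breaks; the members of its class, steps that start from two molecules, drawn from a public data set and recomputed here, share this pattern. In the steps of one class the same bonds change and the same ones share an atom; the members have at most 10 non-hydrogen atoms.

C3-C1 and O6-H3 are the two bonds to make; C3-H3 and C1-O6 are the two to break. One partner, `[CH3:3]O`, is methanol. Its one carbon, C3, bears the hydroxyl group and three hydrogens, and H3 is one of those three. The other partner, `[H]/N=[CH:1]\[O:6]N`, is an open chain of four non-hydrogen atoms: an imine nitrogen, C1, O6 and an amino nitrogen. C1 bears one hydrogen and is joined by a double bond to the imine nitrogen, which carries a hydrogen of its own. A single bond links C1 to O6, and O6 is bonded to the amino nitrogen with its two hydrogens. Both molecules are neutral as drawn. At the saddle point the reacting atoms C3, C1, O6 and H3 form a ring of four atoms. In the products C3-C1 is the new bond, and C1 bears a hydroxymethyl group in the place of O6, which gives `[H]/N=[CH:1]\[CH2:3]O`. O6 now bears the former H3 beside the amino group, which gives hydroxylamine, `NO`.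

Gas phase, electronic energies, barriers from the separated molecules; the geometries come from B3LYP-D3(BJ)/def2-SVP. At M06-2X/def2-TZVP this step's barrier is 84.1 kcal/mol, at ωB97M-V/def2-TZVP 83.4 kcal/mol: a move by -0.7 kcal/mol. In its class, 72 steps computed alike, the same change comes to -0.8 kcal/mol in the median and to between -1.4 kcal/mol and -0.3 kcal/mol in eight of ten: this step lies inside that span. For a next step of this class computed alike: add the class's median to the barrier at M06-2X/def2-TZVP and allow for 0.6 kcal/mol: in eight of ten or more of these steps the sum lay that near the barrier at ωB97M-V/def2-TZVP. With nothing added this step's barriers at M06-2X/def2-TZVP and at ωB97M-V/def2-TZVP lie 0.7 kcal/mol apart; the sum with the median, 83.3 kcal/mol, is 0.1 kcal/mol off, within the allowance. This step is one of the 72 steps counted.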